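`CC(C)(C)O[C@@:5]1(C)[CH2:8][CH:4]=[N:6]1>>CC(C)(C)O/[C:5](C)=[N:6]/[CH:4]=[CH2:8]`

`CC(=O)O[C@:5]1(C)[CH2:8][CH:4]=[N:6]1>>CC(=O)O/[C:5](C)=[N:6]/[CH:4]=[CH2:8]`

The two reactions shown share their class: either one, taken from left to right as drawn, is a four-electron ring opening of a 1-azetine.

One swap separates the two drawings: the tert-butoxy member has a tert-butoxy group on C5, and the acetoxy member has an acetoxy group there. Note to self, read each side properly. On the left-hand side of each reaction stands a ring closed through C5, C8, C4 and N6. In it C5 is a saturated carbon bonded to C8 and N6 and also bearing a methyl, C8 is a methylene, and C4 carries one hydrogen and is double-bonded to N6. On the right-hand side stands an open chain running C8, C4, N6, C5, with C8 as a terminal methylene. The bond changes are the same for both members, so one list will do. C8-C5 breaks, and the ring is gone. C8-C4 rises to a double bond. N6-C5 rises to a double bond. C4-N6 drops to a single bond. The swapped group is bonded through its oxygen to C5 on both sides, so it sits directly on an atom whose bonds change: at one end of C8-C5 on the left, at one end of N6-C5 on the right. Beyond that oxygen, its remaining atoms are further off: a tertiary carbon with three methyls in the tert-butoxy member, a carbonyl carbon with one methyl in the acetoxy member.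

The structures of reactants and products were optimised once, at B3LYP-D3(BJ)/def2-SVP, and both levels use them; right-hand side less left-hand side, taken between the reactant and the product, each at its lowest located minimum: that is either member's reaction energy; what is compared throughout is the electronic reaction energy in the gas phase; two reaction energies within 1.0 kcal/mol of each other are too close to call; otherwise the more negative one is named as the lower.

At B3LYP/def2-SVP the tert-butoxy member shows a reaction energy of -23.8 kcal/mol, the acetoxy member one of -11.6 kcal/mol: a difference of 12.2 kcal/mol, and the tert-butoxy member lies lower.

The reaction energies at B3LYP-D3(BJ)/def2-SVP are -22.3 kcal/mol (the tert-butoxy member) and -10.4 kcal/mol (the acetoxy member): the tert-butoxy member is lower in reaction energy by 11.9 kcal/mol.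

The difference, the acetoxy member's reaction energy less the tert-butoxy member's, is what a formal exchange would cost or give: the acetoxy member's reaction forwards together with the tert-butoxy member's backwards.

The tert-butoxy member's reaction energy shifts by +1.5 kcal/mol between B3LYP/def2-SVP and B3LYP-D3(BJ)/def2-SVP; the acetoxy member's shifts by +1.2 kcal/mol; that takes the difference from +12.2 kcal/mol to +11.9 kcal/mol: a change of 0.3 kcal/mol.

The count for this class covers 399 pairs built from 336 reactions: a reaction energy shifts by 1.0 kcal/mol in the median, a difference by 0.3 kcal/mol (sizes only); eight in ten differences change by 0.7 kcal/mol at most; for the 312 pairs that can be ranked at B3LYP/def2-SVP, the ranking at B3LYP-D3(BJ)/def2-SVP is the same in 297, reversed in 1 and too close to call in 14; that count includes this pair.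

If a further pair from the class is to be judged, the difference at B3LYP-D3(BJ)/def2-SVP can be put equal to the one at B3LYP/def2-SVP, a rule that is off by 0.7 kcal/mol or less eight times out of ten; in 297 of the 312 ranked pairs the lower member stays the same; the 0.3 kcal/mol of a difference compares with 1.0 kcal/mol for a reaction energy on its own: at least double; the 0.7 kcal/mol reflects how the differences scatter, not how accurate either level is.

For this pair the rule is off by 0.3 kcal/mol, a miss within the 0.7 kcal/mol that covers eight pairs in ten; and the tert-butoxy member keeps the lower reaction energy from B3LYP/def2-SVP to B3LYP-D3(BJ)/def2-SVP.

How often such an estimate holds was counted on some computed cases of the class; for further cases it may hold less often.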